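Look at the groups on the reacting atoms in this drawing: `O=[C:8]=[CH:7]Cl.C1CO[CH:6]=[CH:1]C1>>O=[C:8]1[C@H:7](Cl)[C@H:1]2CCCO[C@@H:6]12`. The step drawn here, read from left to right, is a [2+2] cycloaddition of a ketene with an alkene to a cyclobutanone. What do you have on the left? One partner is chloroketene, `O=[C:8]=[CH:7]Cl`, and the other is dihydropyran, `[CH:1]1=[CH:6]OCCC1`. The chlorine of the ketene stands on C7. C8 is the central ketene carbon, with double bonds to C7 and to the oxygen. Dihydropyran is a ring of six atoms, one of them oxygen, and it holds one carbon-carbon double bond. At the ends of that double bond, C6 bears the ring oxygen and C1 bears a ring methylene group.

And on the right? You have one molecule, `O=[C:8]1[C@H:7](Cl)[C@H:1]2CCCO[C@@H:6]12`. Which bonds are new? Two bonds form: C7-C1 and C8-C6. What has gone? C7-C8 drops to a single bond, and C6-C1 drops to a single bond. The product has a new ring of four carbon atoms, and that ring shares one bond with the ring of six atoms that holds the oxygen. Where does that leave the groups you started from? The carbonyl carbon C8 now has C7, with its chlorine, on one side and C6, with its ring oxygen, on the other. C7, C1 and C6 are each drawn as stereocentres with one hydrogen.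

Both reaction energies are taken between the separate, relaxed molecules of the two sides, the reactant side's energy being taken off the product side's; energies, geometries and harmonic frequencies alike come from B3LYP-D3(BJ)/def2-SVP, gas phase; throughout this class two molecules become one; each species counts as an ideal gas at 1 atm, 298.15 K. This step has an electronic reaction energy of -27.1 kcal/mol; in free energy it stands at -10.2 kcal/mol: a correction of +16.9 kcal/mol. By itself the entropy term is +14.3 kcal/mol: of two molecules' translation and rotation only one molecule's is left in the product; beside the entropy term stands +2.6 kcal/mol of zero-point energy and thermal enthalpy. Taking every class together, over 22,021 computed steps in which two molecules become one, none larger than 28 non-hydrogen atoms, the median of the corrections is +18.1 kcal/mol and four in five fall between +16.1 kcal/mol and +19.7 kcal/mol; where no class is known, add 18.1 kcal/mol to the electronic reaction energy and keep a margin of 2.0 kcal/mol. The margin is too narrow for some kinds of joining, though, whose correction is only about 15 kcal/mol. Counting this class alone, 85 steps give a median correction of +17.1 kcal/mol, four in five between +16.0 kcal/mol and +18.3 kcal/mol; this step lies inside that range. For a further step of the class: add 17.1 kcal/mol to its electronic reaction energy to obtain the one in free energy; margin 1.2 kcal/mol, that range's farthest reach from its median; such a margin covers the correction alone and says nothing of how accurate either reaction energy is. On this step, by the count of molecules alone, -27.1 kcal/mol plus 18.1 kcal/mol gives -9.0 kcal/mol, 1.2 kcal/mol from the computed -10.2 kcal/mol: inside the count's margin of 2.0 kcal/mol. With the class known, -27.1 kcal/mol plus 17.1 kcal/mol comes to -10.0 kcal/mol, which leaves 0.2 kcal/mol to the computed -10.2 kcal/mol, inside the class's margin of 1.2 kcal/mol; of the two the class's rule lands nearer.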